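The forecaster thought of the vacant orbital on boron the moment it saw this step: `COC[C:7]1=[CH:2][C@H:4]([B:8](C)C)[CH:3]=[CH:6]1>>COC[C:7]1=[CH:6][C@@H:3]([B:8](C)C)[CH:4]=[CH:2]1`.

As drawn, from left to right, this step is a [1,5]-sigmatropic shift of a boryl group around a cyclopentadiene ring.

The two sides of this step are mirror images of one molecule, which a drawing without stereo marks does not show: the step is degenerate.

What does the drawing itself require? Boron B8 is bonded to C4, a ring carbon that also carries one hydrogen, and the five-membered ring runs through C7, C2, C4, C3 and C6. B8-C4 breaks and the new bond B8-C3 forms. C4-C2 and C6-C7 each rise to a double bond, while C3-C6 and C7-C2 each drop to a single bond. The methoxymethyl group stands on C7, and the two methyl groups stay on boron.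

What could somebody expect of the saddle point from the structures alone? The forecaster reasoned that the vacant orbital could bridge C3 and C4. It pictured boron above the edge between these two carbons, held by two partial bonds. The forecaster judged the shift electronically allowed, and it concluded that the barrier should be low. It reasoned that the two sides should be essentially degenerate. The transition state should then be central. The bonds B8-C4 and B8-C3 should both stretch to nearly the same length, beyond that of a normal boron-carbon single bond.

How far do the two bonds to boron stretch? The bond that breaks starts as B8-C4 at 1.61 Å at the reactant end of the path. In the calculation the stretched bond appears as B8-C4 at 1.78 Å at the transition state. The forecast of 1.88 Å for B8-C4 is 0.10 Å longer than the calculated value and counts as a hit.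

The bond that forms ends as B8-C3 at 1.61 Å at the product end of the path. On its way the computed path passes B8-C3 at 1.80 Å at the transition state. The forecast of 1.88 Å for B8-C3 is 0.08 Å longer than the calculated value and counts as a hit.

How far has the step come at that point? The charges are IAO charges and the bond orders are of Wiberg's kind, in the IAO basis, at B3LYP-D3(BJ)/def2-SVP. The two bonds to boron show a B8-C3 bond order of 0.51 at the transition state and a B8-C4 bond order of 0.54. Measured against their two ends, B8-C3 has made 51% of its change in bond order, and B8-C4 has made 44% of its change in bond order. The two forming and breaking bonds have made 48% of their change in bond order on average. The blind forecast that the transition state would be central holds: the transition state is central.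

What happens in the rest of the ring? The two bonds that the drawing makes double carry a C4-C2 bond order of 1.28 at the transition state and a C6-C7 bond order of 1.42. The two that the drawing makes single carry a C3-C6 bond order of 1.30 and a C7-C2 bond order of 1.42.

What of the charges on the three atoms at the centre of the shift? The calculation places B8 with a charge of 0.34 e at the reactant end of the path, then B8 with a charge of 0.29 e at the transition state. On the carbon that boron leaves, the sequence runs C4 with a charge of -0.23 e at the reactant end of the path, then C4 with a charge of -0.19 e at the transition state. On the carbon that boron reaches, it runs C3 with a charge of -0.14 e at the reactant end of the path, then C3 with a charge of -0.19 e at the transition state.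

Which motion carries boron across? The computed saddle point has a single imaginary frequency of 283i cm-1. B8-C3 makes up 55% of the stretching of the two forming and breaking bonds in the imaginary mode, and B8-C4 makes up 45% of the stretching of the two forming and breaking bonds in the imaginary mode.

How high is the pass? Energies are given in free energy (low modes after Grimme, 1 atm) at ωB97X-D/def2-SVP//B3LYP-D3(BJ)/def2-SVP in the gas phase, unless something else is named, and a barrier is counted from the reactant at its lowest located minimum. The balance between the two sides comes out as a 0.0 kcal/mol reaction energy in free energy (low modes after Grimme, 1 atm) between the separate, relaxed molecules of the two sides at ωB97X-D/def2-SVP//B3LYP-D3(BJ)/def2-SVP in the gas phase. For the climb itself the calculation gives a barrier of 4.7 kcal/mol in free energy (low modes after Grimme, 1 atm) above the reactant at its lowest located minimum at ωB97X-D/def2-SVP//B3LYP-D3(BJ)/def2-SVP in the gas phase. The blind forecast of 8.0 kcal/mol for the barrier in free energy (low modes after Grimme, 1 atm) above the reactant at its lowest located minimum at ωB97X-D/def2-SVP//B3LYP-D3(BJ)/def2-SVP in the gas phase lies 3.3 kcal/mol over the calculated value.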